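`C[C:7]1=[C:6](C)[CH2:2][CH2:5]1`

The bonds to make and break in today's case all lie among C2, C5, C6 and C7: `C[C:7]1=[C:6](C)[CH2:2][CH2:5]1>>C[C:7]([C:6](C)=[CH2:2])=[CH2:5]`. The bonds that change in this step: a carbon-carbon bond breaks, two carbon-carbon single bonds become double bonds and a carbon-carbon double bond becomes a single bond; the members of its class, steps that start from one molecule, drawn from a public data set and recomputed here, share this pattern. The class takes in which changing bonds share an atom and leaves out all else in a structure; in size the members go up to 10 non-hydrogen atoms.

What do you have on the left? A dimethylcyclobutene: one ring of four carbon atoms with its double bond at C6-C7. Read the ring off the drawing: C7 is joined to C6, C6 to C2, C2 to C5, and C5 back to C7. What sits on the ring? C6 and C7 each bear a methyl group and no hydrogen, while C2 and C5 are methylene carbons with two hydrogens each. Which bond is lost? C2-C5 breaks, and the ring opens. What becomes of the others? C6-C7 drops to a single bond, C2-C6 rises to a double bond, and C5-C7 rises to a double bond. Does any pair of atoms that was unbonded on the left become bonded on the right? None does: every change apart from C2-C5 falls on a pair of atoms already joined. On the right you have a dimethylbutadiene, an open chain in which C2 and C5 are methylene ends, each doubly bonded to a carbon that bears a methyl group.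

Both barriers count from the minimum at the reactant end of the path, at B3LYP-D3(BJ)/def2-SVP in the gas phase, with geometries and harmonic frequencies of that level; in this class one molecule passes through the saddle point. The energy that vibrations keep at absolute zero, the zero-point energy, differs between starting point and saddle point: that difference is added to the electronic barrier. For this step the calculation gives 38.2 kcal/mol in electronic energy and 36.1 kcal/mol with zero-point energy: its correction is -2.1 kcal/mol. The class is counted over 35 steps: their median correction is -1.6 kcal/mol, and four in five of them fall between -2.1 kcal/mol and -1.2 kcal/mol; the step told here lies at the lower end of that range. A margin of 0.5 kcal/mol around the electronic barrier less 1.6 kcal/mol took in at least four in five of these steps: keep it for a further step. Checked on this step itself: 36.6 kcal/mol from the rule, 36.1 kcal/mol from the calculation, a distance of 0.5 kcal/mol, inside the margin.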